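`C[SiH:8](C)[O:4]/[CH:6]=[CH:9]\[CH:5]=[N:3]\c1ccccc1>>C[SiH:8](C)[N:3](c1ccccc1)/[CH:5]=[CH:9]\[CH:6]=[O:4]`

`COC(OC)/[N:3]=[CH:5]/[CH:9]=[CH:6]\[O:4][SiH:8](C)C>>COC(OC)[N:3](/[CH:5]=[CH:9]\[CH:6]=[O:4])[SiH:8](C)C`

The two reactions shown share their class: either one, taken from left to right as drawn, is a 1,5-shift of a silyl group from oxygen to nitrogen.

The single change between the two structures is the group on N3: a phenyl group in the phenyl member, a dimethoxymethyl group in the dimethoxymethyl member. On the left-hand side of each reaction stands an open chain of five atoms, N3, C5, C9, C6 and O4, with a dimethylsilyl group bonded through Si8 to O4. On the right-hand side the same chain carries that silyl group on N3, and O4 is the oxygen of an aldehyde at C6. The bond changes are the same in both members. N3-Si8 forms and O4-Si8 breaks. N3-C5 drops to a single bond, as does C9-C6. C5-C9 rises to a double bond, as does C6-O4. The varied group is bonded to N3 through one carbon atom on both sides, and N3 is an atom whose bonds change. On the left-hand side Si8 stands at the opposite end of the chain from this group; on the right-hand side N3 bears both. In the phenyl member that carbon atom belongs to the ring. In the dimethoxymethyl member it bears two methoxy groups, whose oxygen atoms stand two bonds from N3.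

The four reaction energies are electronic energies, computed at B3LYP-D3(BJ)/def2-SVP; reactants and products keep their gas-phase structures, and the solvent model is applied to these in a single-point calculation; for both members the reaction energy is taken between the reactant and the product, each at its lowest located minimum, right-hand side less left-hand side; a difference of 1.0 kcal/mol or less is too close to call; above that, the lower reaction energy is the more negative or less positive one.

In the gas phase the phenyl member shows a reaction energy of 1.7 kcal/mol, the dimethoxymethyl member one of -1.6 kcal/mol; the difference comes to 3.3 kcal/mol, and the lower value belongs to the dimethoxymethyl member.

Taken in a conductor-like polarizable continuum model of acetonitrile, the reaction energy is 0.6 kcal/mol in the phenyl member's case and -2.3 kcal/mol in the dimethoxymethyl member's: a difference of 2.9 kcal/mol, and the dimethoxymethyl member lies lower.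

The difference, the dimethoxymethyl member's reaction energy less the phenyl member's, is itself a reaction energy: that of a formal exchange, the dimethoxymethyl member's reaction run forwards and the phenyl member's run backwards.

Between the gas phase and the conductor-like model of acetonitrile the shifts in reaction energy are -1.1 kcal/mol for the phenyl member, -0.7 kcal/mol for the dimethoxymethyl member; the difference between the two changes by 0.4 kcal/mol, from -3.3 kcal/mol to -2.9 kcal/mol.

For this class the count runs over 32 pairs, which draw on 35 reactions: this change of medium shifts a reaction energy by 1.1 kcal/mol and the difference within a pair by 0.7 kcal/mol, median sizes; in eight pairs out of ten the difference changes by at most 1.5 kcal/mol; a lower member can be named in the gas phase in 20 pairs: in the conductor-like model of acetonitrile the same member is lower in 17, the other in none, and the call is too close in 3; this pair is part of that count.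

On a further pair from this class, no correction is applied: the difference in the gas phase is taken over in the conductor-like model of acetonitrile, and eight times out of ten that misses by 1.5 kcal/mol or less; of the 20 ranked pairs the ranking survives in 17; single reaction energies are shifted more, but less than twice as much: 1.1 kcal/mol against 0.7 kcal/mol in the median; the 1.5 kcal/mol reflects how the differences scatter, not how accurate the continuum model is.

This pair's own difference changes by 0.4 kcal/mol between the two settings, within the rule's 1.5 kcal/mol; and the dimethoxymethyl member keeps the lower reaction energy from the gas phase to the conductor-like model of acetonitrile.

How often such an estimate holds was counted on some computed cases of the class; for further cases it may hold less often.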